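`C[C:6]1=[C:4](Oc2ccccc2)[C:7](=O)[C:5](=[O:2])[N:9]1C`

A methyl group stands on N9, a second methyl group on C6 and a phenoxy group on C4 in the reaction as drawn: `C[C:6]1=[C:4](Oc2ccccc2)[C:7](=O)[C:5](=[O:2])[N:9]1C>>C/[C:6]([C:4](Oc1ccccc1)=[C:7]=O)=[N:9]\C.[C-:5]#[O+:2]`. As drawn, from left to right, this step is a loss of carbon monoxide from a pyrrole-2,3-dione to an imidoylketene.

The reactant is a five-membered ring of one nitrogen and four carbons, which runs N9, C5, C7, C4, C6 and back to N9. C5 is a carbonyl carbon: it carries O2 by a double bond and is joined to N9 on one side and to C7 on the other, an amide unit within the ring. C7 is a second carbonyl carbon, a ketone, with its own oxygen, and it stands between C5 and C4. C4 and C6 share the one carbon-carbon double bond of the ring, and neither carries a hydrogen: C4 has the phenoxy oxygen as its third neighbour, C6 the methyl carbon. N9 has three neighbours, C5, C6 and its methyl group, and no hydrogen either.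

Two bonds break, N9-C5 and C5-C7, and both belong to C5. No bond forms between atoms that were apart. C5 and O2 leave as carbon monoxide, with a negative formal charge on C5 and a positive one on O2, and C5-O2 rises to a triple bond. The ring is open in the other product: N9-C6 rises to a double bond, C7-C4 rises to a double bond, and C4-C6 drops to a single bond. That product keeps the phenoxy group on C4 and both methyl groups, and C7 still carries its oxygen.

The geometries come from B3LYP-D3(BJ)/def2-SVP; the barriers, electronic energies in the gas phase, count from the reactant at its lowest located minimum. -0.4 kcal/mol: by so much this step's barrier moves from M06-2X/def2-TZVP, 47.8 kcal/mol, to ωB97M-V/def2-TZVP, 47.4 kcal/mol. Among the 176 steps of its class computed alike the median move is +0.1 kcal/mol; between -0.3 kcal/mol and +0.5 kcal/mol lie eight of ten: this step lies under the lower end of that span. The class's median move, +0.1 kcal/mol, is small: what counts on a next step of this class computed alike is the allowance: the barrier at M06-2X/def2-TZVP with the median added came within 0.4 kcal/mol of the barrier at ωB97M-V/def2-TZVP in eight of ten or more of these steps. On this step itself 47.8 kcal/mol with the median added gives 47.9 kcal/mol, 0.5 kcal/mol from the 47.4 kcal/mol at ωB97M-V/def2-TZVP: outside that allowance; without the median added the miss is 0.4 kcal/mol; this step is one of the 176 steps counted.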